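Read from the structures as drawn, the diene `Cl/[CH:8]=[CH:1]\[CH:2]=[CH2:7]` carries a chlorine on its terminal carbon C8, while the other end, C7, is an unsubstituted methylene. In the alkene `COC(=O)[C:6](CO)=[CH2:5]`, C6 bears both a methyl ester group and a hydroxymethyl group, and C5 is a plain methylene end. The new bonds C7-C5 and C8-C6 close a cyclohexene ring, `COC(=O)[C@:6]1(CO)[CH2:5][CH2:7][CH:2]=[CH:1][C@@H:8]1Cl`, in which C6 is quaternary and sits next to the chlorine-bearing C8. C2-C1 rises to a double bond. The reacting atoms form a ring of six atoms at the transition state, which has the exo, s-cis shape.

The forecaster reasoned that the ester group on C6 would make the alkene the electron-accepting partner and that the electronic pairing should be the ordinary one. It reasoned that the barrier should lie above that of an unsubstituted diene and acrylate, because the C8-C6 junction would join the two more substituted carbons. The forecaster expected a further cost from the chlorine pointing inward toward the hydrogen at C7 in the reactive diene shape. For the reaction energy, the forecaster expected the exchange of two pi bonds for two sigma bonds to release much energy, and it thought that the quaternary centre and the lost ester conjugation would take some of that back.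

A convention is needed before any energy is quoted: the level is ωB97M-V/def2-TZVP//B3LYP-D3(BJ)/def2-SVP in the gas phase and the energies are given in electronic energy, unless something else is named; a barrier is counted from the separated molecules. For this saddle point the calculation finds a barrier in electronic energy above the separated molecules at ωB97M-V/def2-TZVP//B3LYP-D3(BJ)/def2-SVP in the gas phase that comes to 24.8 kcal/mol. The blind forecast of 26.0 kcal/mol for the barrier in electronic energy above the separated molecules at ωB97M-V/def2-TZVP//B3LYP-D3(BJ)/def2-SVP in the gas phase came out 1.2 kcal/mol too high, which counts as a hit. On the thermodynamic side, the blind forecast of -36.0 kcal/mol for the reaction energy in electronic energy between the separate, relaxed molecules of the two sides at ωB97M-V/def2-TZVP//B3LYP-D3(BJ)/def2-SVP in the gas phase came out 9.7 kcal/mol too high.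

The same saddle point can be quoted in other kinds of energy. With the vibrational ground level included, going from electronic energy to electronic energy with zero-point energy at B3LYP-D3(BJ)/def2-SVP in the gas phase raises the barrier, counted from the separated molecules, by 1.5 kcal/mol. One step on, going from electronic energy to enthalpy at B3LYP-D3(BJ)/def2-SVP in the gas phase moves the barrier, counted from the separated molecules, by 0.7 kcal/mol, which counts as about the same. The free energy of activation is the difference in free energy between the transition state and the starting molecules, thermal and entropic terms included, at a stated temperature and standard state. In the harmonic treatment, going from electronic energy to free energy (harmonic, 1 atm) at B3LYP-D3(BJ)/def2-SVP in the gas phase raises the barrier, counted from the separated molecules, by 15.6 kcal/mol. Changing only the standard state yields a barrier in free energy (harmonic, 1 M) above the separated molecules at ωB97M-V/def2-TZVP//B3LYP-D3(BJ)/def2-SVP in the gas phase that comes to 38.5 kcal/mol. Treating the low modes after Grimme leads to a barrier in free energy (low modes after Grimme, 1 atm) above the separated molecules at ωB97M-V/def2-TZVP//B3LYP-D3(BJ)/def2-SVP in the gas phase that comes to 40.8 kcal/mol.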